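In `C[C:8](C[CH2:5][C:2](C)(C)[NH2:6])=[O:4]>>C[C:2](C)=[NH:6].C[C:8]1([OH:4])C[CH2:5]1`, the bonds to be made are C5-C8 and O4-H6, and the bonds to be broken are C2-C5 and N6-H6. The class of this step gathers steps that start from one molecule, drawn from a public data set and recomputed alike, in each of which, as here, a carbon-carbon bond forms, a hydrogen-oxygen bond forms, a carbon-carbon bond breaks, a hydrogen-nitrogen bond breaks, a carbon-nitrogen single bond becomes a double bond and a carbon-oxygen double bond becomes a single bond. Membership goes by the changing bonds and by which of them share an atom, not by what else the molecule bears; the largest member has 10 non-hydrogen atoms. The reactant is an open-chain amino ketone. C8 is its carbonyl carbon: it carries O4 by a double bond, a methyl group and an unlabelled methylene carbon, which leads on to the methylene carbon C5. C5 is joined to C2, a carbon with no hydrogen that bears two methyl groups and the primary amino nitrogen N6. H6 is one of the two hydrogens on N6. At the saddle point, the reacting atoms C2, C5, C8, O4, H6 and N6 form a ring of six atoms. C2-N6 rises to a double bond, and C8-O4 drops to a single bond. One product is the imine of acetone, in which C2 bears two methyl groups and N6 bears one hydrogen. The other is a methylcyclopropanol: C5, C8 and the unlabelled methylene carbon make up a new three-membered carbon ring, and C8 bears a hydroxyl group, O4-H6, beside its methyl group. Both barriers are electronic energies in the gas phase, counted from the minimum at the reactant end of the path, on geometries from B3LYP-D3(BJ)/def2-SVP. Between B3LYP-D3(BJ)/def2-SVP and ωB97M-V/def2-TZVP this step's barrier moves by +6.5 kcal/mol: from 63.1 kcal/mol to 69.6 kcal/mol. The class's own record, 60 steps computed alike: a median move of +4.8 kcal/mol, eight of ten from +2.3 kcal/mol to +8.0 kcal/mol: this step lies inside that span. With the median of the class added, the barrier at B3LYP-D3(BJ)/def2-SVP met the one at ωB97M-V/def2-TZVP within 3.2 kcal/mol in eight of ten or more of the counted steps; the same sum and allowance serve for a next step computed alike. This step's own barriers, 63.1 kcal/mol at B3LYP-D3(BJ)/def2-SVP and 69.6 kcal/mol at ωB97M-V/def2-TZVP, differ by 6.5 kcal/mol; the sum with the median, 67.9 kcal/mol, is 1.7 kcal/mol off, within the allowance. This step is itself among the 60 steps counted.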